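At the reactant end of the path, before any bond has started to change, there is one molecule and nothing else. The reaction as drawn is `COc1ccccc1[CH2:7][c:5]1[n:9][o:2][c:6](=O)[o:3]1>>COc1ccccc1[CH2:7][N:9]=[C:5]=[O:3].O=[C:6]=[O:2]`. The step drawn here, read from left to right, is a loss of carbon dioxide from a dioxazolone to an isocyanate (the Lossen type).

The reactant, `COc1ccccc1[CH2:7][c:5]1[n:9][o:2][c:6](=O)[o:3]1`, holds two rings joined through a methylene group. One is a benzene ring; the other is a five-membered ring built from C5, N9, O2, C6 and O3. Within that ring, C5 stands between N9 and O3, N9 is bonded to O2, and C6 stands between O2 and O3. C6 also carries a carbonyl oxygen outside the ring, an atom that bears no label. The methylene carbon C7 is bonded to C5, and it is the one carbon substituent of the five-membered ring. C7 is also bonded to the benzene ring, and the ring carbon next to that point of attachment bears a methoxy group. N9, O2 and O3 carry no substituent at all, and C7 carries two hydrogens besides its two bonds to carbon.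

The products are two molecules: the isocyanate `COc1ccccc1[CH2:7][N:9]=[C:5]=[O:3]` and carbon dioxide `O=[C:6]=[O:2]`. Reading the labels across the arrow, one bond forms and three break. C7-N9 is the new bond. C7-C5 breaks, so the methylene carbon passes from C5 to N9. N9-O2 breaks and C6-O3 breaks, and with these two breaks the five-membered ring comes apart into two pieces, one holding N9, C5 and O3, the other holding O2 and C6 with its carbonyl oxygen. C5-O3 rises to a double bond, and O2-C6 rises to a double bond. The benzene ring and its methoxy group stay bonded to C7 throughout, and none of their bonds is among those that change. The isocyanate is a chain running from C7 through N9 and C5 to O3. C5 thus stays with N9 and O3 in the isocyanate, and C6 stays with O2 and its carbonyl oxygen in carbon dioxide.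

At B3LYP-D3(BJ)/def2-SVP in the gas phase: electronic energies, counted from the minimum at the reactant end of the path; a bond's progress is the share made of its change in Wiberg bond order between the path's two ends. The barrier comes to 38.0 kcal/mol, the reaction energy to -46.6 kcal/mol. At the saddle point C7-N9 measures 2.22 Å (bond order 0.14), C7-C5 measures 1.59 Å (bond order 0.78), N9-O2 measures 1.95 Å (bond order 0.34) and C6-O3 measures 2.12 Å (bond order 0.20). The 239 steps of its class, computed alike, have a median of 45% for how far the four forming and breaking bonds have come at the saddle point, and eight of ten lie between 44% and 46%; here it is 45% on the mean: this step lies at that median. Of these steps the half with a reaction energy of -46.1 kcal/mol or under has its saddle points at a median of 45%, the other half at 45%: within a point of each other: in this class the two halves do not part; this step is of the more downhill half. Beside two other classes computed alike, from the most downhill on, each with its median reaction energy and the median of how far the bonds have come at its saddle points: this step's class, 239 steps: -46.1 kcal/mol, 45%; a [2+2] cycloaddition of two ketenes to a 4-alkylidene beta-lactone (the diketene type), 251 steps: -30.7 kcal/mol, 33%; a Nazarov cyclisation, 134 steps: -5.8 kcal/mol, 40%. Eight of ten or more of the steps of this step's class keep within one point of its median; allow for as much on a next step of the class.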